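As drawn, the diene `Br/[CH:6]=[CH:1]/[CH:9]=[CH2:3]` carries a bromine atom on its terminal carbon C6, while the other terminus, C3, is a plain methylene end. The dienophile `COC(=O)[C:5](F)=[CH2:2]` bears both a fluorine atom and a methyl ester group on C5; its partner C2 is again a methylene end. The product `COC(=O)[C@@:5]1(F)[CH2:3][CH:9]=[CH:1][C@@H:6](Br)[CH2:2]1` is a six-membered ring. C3-C5 forms and C6-C2 forms. C3-C9, C1-C6 and C5-C2 each drop to a single bond, and C9-C1 rises to a double bond. The reacting atoms form a ring of six atoms at the saddle point, in an endo arrangement, with the ester carbonyl group s-cis to the C5-C2 double bond.

The forecaster reasoned that bromine would activate the diene only weakly. The forecaster thought that the conjugated ester, helped by the fluorine on the same carbon, should activate the dienophile. From this pairing the barrier was expected to be that of an ordinary activated cycloaddition of this type. The forecaster argued that the exchange of two pi bonds for two sigma bonds should release much energy, and it reasoned that the quaternary carbon and the weakly activated diene would take something away from that release.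

A convention is needed at this point: what follows is electronic energy at ωB97M-V/def2-TZVP on geometries from B3LYP-D3(BJ)/def2-SVP in the gas phase wherever nothing else is named, with each barrier counted from the separated molecules. For the saddle point the calculation finds a 19.0 kcal/mol barrier in electronic energy above the separated molecules at ωB97M-V/def2-TZVP//B3LYP-D3(BJ)/def2-SVP in the gas phase. On that quantity, the blind forecast of 17.5 kcal/mol for the barrier in electronic energy above the separated molecules at ωB97M-V/def2-TZVP//B3LYP-D3(BJ)/def2-SVP in the gas phase was 1.5 kcal/mol too low, which counts as a hit. The ring closure itself comes with a -50.3 kcal/mol reaction energy in electronic energy between the separate, relaxed molecules of the two sides at ωB97M-V/def2-TZVP//B3LYP-D3(BJ)/def2-SVP in the gas phase. The blind forecast of -38.0 kcal/mol for the reaction energy in electronic energy between the separate, relaxed molecules of the two sides at ωB97M-V/def2-TZVP//B3LYP-D3(BJ)/def2-SVP in the gas phase was 12.3 kcal/mol too high.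

The same saddle point can be quoted in other kinds of energy. As a start, going from electronic energy to electronic energy with zero-point energy at B3LYP-D3(BJ)/def2-SVP in the gas phase raises the barrier, counted from the separated molecules, by 1.5 kcal/mol. For the thermal correction, going from electronic energy to enthalpy at B3LYP-D3(BJ)/def2-SVP in the gas phase moves the barrier, counted from the separated molecules, by 0.8 kcal/mol, which counts as about the same. The free energy is a different matter, and the computed value is a 34.1 kcal/mol barrier in free energy (harmonic, 1 atm) above the separated molecules at ωB97M-V/def2-TZVP//B3LYP-D3(BJ)/def2-SVP in the gas phase. With the alternative handling of the softest vibrations one obtains a 34.7 kcal/mol barrier in free energy (low modes after Grimme, 1 atm) above the separated molecules at ωB97M-V/def2-TZVP//B3LYP-D3(BJ)/def2-SVP in the gas phase. The standard state of a free energy fixes the concentration or pressure at which every species is counted, a molar concentration being the usual choice for dissolved species and atmospheric pressure for gases. Quoted for the molar state, the harmonic result is a 32.2 kcal/mol barrier in free energy (harmonic, 1 M) above the separated molecules at ωB97M-V/def2-TZVP//B3LYP-D3(BJ)/def2-SVP in the gas phase.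

There remains the starting point of the count. The two partners form a complex ahead of the saddle point, and from there the climb is a 21.7 kcal/mol barrier in electronic energy above the complex of the two partners at ωB97M-V/def2-TZVP//B3LYP-D3(BJ)/def2-SVP in the gas phase. In free energy the same zero gives a 26.4 kcal/mol barrier in free energy (harmonic, 1 atm) above the complex of the two partners at ωB97M-V/def2-TZVP//B3LYP-D3(BJ)/def2-SVP in the gas phase.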